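`CC(=O)N[c:5]1o[cH:4][cH:3][cH:1]1.COC(=O)[CH:2]=[O:8]`

The ring in which the bonds change has six atoms at the saddle point of this step, C5, C1, C3, C4, O8 and C2, and the reaction as drawn is `CC(=O)N[c:5]1o[cH:4][cH:3][cH:1]1.COC(=O)[CH:2]=[O:8]>>COC(=O)[C@H:2]1[C@@:5]2(NC(C)=O)O[C@H:4]([CH:3]=[CH:1]2)[O:8]1`. As drawn, from left to right, this step is a hetero-Diels-Alder reaction of a diene with a heterodienophile. In `CC(=O)N[c:5]1[cH:1][cH:3][cH:4]o1`, C5 carries the amide nitrogen and is bonded to the ring oxygen, which also joins C4. In `COC(=O)[CH:2]=[O:8]`, C2 and O8 are the aldehyde carbon and oxygen, and C2 also carries the ester group. Two bonds form, C5-C2 and C4-O8. In the same step C2-O8 drops to a single bond, C5-C1 drops to a single bond, C3-C4 drops to a single bond and C1-C3 rises to a double bond. In the product `COC(=O)[C@@H:2]1[O:8][C@H:4]2[CH:3]=[CH:1][C@:5]1(NC(C)=O)O2` the old ring oxygen bridges C5 and C4.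

The saddle point, which is exo and has the ester carbonyl group s-trans to the reacting C2-O8 bond, and the minima on both sides were optimised at B3LYP-D3(BJ)/def2-SVP. Every other level in this discussion is a single point on those geometries. How high is the barrier at the geometry's own level? What do the other levels assign to the same structures, and how far does each number stand from the first? Does the reaction energy keep one sign across these levels? Here the level is B3LYP-D3(BJ)/def2-SVP in the gas phase, energies are told in electronic energy and a barrier is measured from the separated molecules, save where something else is named.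

The optimised structures themselves give a barrier of 12.2 kcal/mol in electronic energy above the separated molecules at B3LYP-D3(BJ)/def2-SVP in the gas phase. A single point with a different functional and basis set yields a barrier of 18.7 kcal/mol in electronic energy above the separated molecules at B3LYP/6-31G(d)//B3LYP-D3(BJ)/def2-SVP in the gas phase. The next single point, in the same basis set, yields a barrier of 10.7 kcal/mol in electronic energy above the separated molecules at B3LYP-D3(BJ)/6-31G(d)//B3LYP-D3(BJ)/def2-SVP in the gas phase. The last one, with another functional and another basis set again, gives a barrier of 15.8 kcal/mol in electronic energy above the separated molecules at M06-2X/def2-TZVP//B3LYP-D3(BJ)/def2-SVP in the gas phase.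

The two ends of the step can be taken through the same levels. The geometry's own level has a reaction energy that comes to -1.8 kcal/mol in electronic energy between the separate, relaxed molecules of the two sides at B3LYP-D3(BJ)/def2-SVP in the gas phase. The first single point has a reaction energy that comes to 4.2 kcal/mol in electronic energy between the separate, relaxed molecules of the two sides at B3LYP/6-31G(d)//B3LYP-D3(BJ)/def2-SVP in the gas phase. The second has a reaction energy that comes to -3.7 kcal/mol in electronic energy between the separate, relaxed molecules of the two sides at B3LYP-D3(BJ)/6-31G(d)//B3LYP-D3(BJ)/def2-SVP in the gas phase. The third has a reaction energy that comes to -3.7 kcal/mol in electronic energy between the separate, relaxed molecules of the two sides at M06-2X/def2-TZVP//B3LYP-D3(BJ)/def2-SVP in the gas phase.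

The distance of each barrier from the geometry's own value remains, taken in the same order. From B3LYP-D3(BJ)/def2-SVP to B3LYP/6-31G(d)//B3LYP-D3(BJ)/def2-SVP the barrier, counted from the separated molecules, rises by 6.5 kcal/mol; both barriers are in electronic energy in the gas phase. For the second single point, from B3LYP-D3(BJ)/def2-SVP to B3LYP-D3(BJ)/6-31G(d)//B3LYP-D3(BJ)/def2-SVP the barrier, counted from the separated molecules, falls by 1.5 kcal/mol; both barriers are in electronic energy in the gas phase. For the third, from B3LYP-D3(BJ)/def2-SVP to M06-2X/def2-TZVP//B3LYP-D3(BJ)/def2-SVP the barrier, counted from the separated molecules, rises by 3.6 kcal/mol; both barriers are in electronic energy in the gas phase.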